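Notes to self on the methane loss from `[CH3:8][NH:9][C:6](C)([CH3:7])O`. Bonds to keep straight: C7-H8 forms, while C6-C7 breaks and C8-H8 breaks. With labels the whole step is `C[C:6](O)([NH:9][CH3:8])[CH3:7]>>C[C-:6](O)[NH+:9]=[CH2:8].[CH4:7]`.

Reading the drawn structures: C6 is the carbon that carries the hydroxyl group, two methyl groups and N9. One of those methyl groups is C7. N9 carries its own hydrogen and the methyl group C8, and H8 is one of the hydrogens on C8. So C7 leaves C6 and picks up H8 from C8, and the pair departs as methane, `C`. What stays is `[CH2:8]=[NH+:9][C-:6](C)O`, drawn with a negative formal charge on C6, a positive formal charge on N9 and a double bond between N9 and C8. Two neutral closed-shell pieces come out of one neutral molecule, and one of them is drawn with separated charges.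

Questions to carry forward. How high is the saddle point for this step? How much energy separates the two ends of the path? How far does the barrier differ from level to level when the structures are kept fixed?

Convention for everything below: barriers are counted from the minimum at the reactant end of the path; unless something else is named they are given in electronic energy, in the gas phase, at B3LYP-D3(BJ)/def2-SVP.

Geometry's own level to start. The optimised saddle point and reactant minimum give a barrier in electronic energy above the minimum at the reactant end of the path at B3LYP-D3(BJ)/def2-SVP in the gas phase that comes to 72.3 kcal/mol. Across the path the calculation finds a reaction energy in electronic energy between the minima at the two ends of the path at B3LYP-D3(BJ)/def2-SVP in the gas phase that comes to 42.7 kcal/mol.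

Now the single points, one name at a time. The next level yields a barrier in electronic energy above the minimum at the reactant end of the path at M06-2X/def2-TZVP//B3LYP-D3(BJ)/def2-SVP in the gas phase that comes to 80.7 kcal/mol. As a shift, set against B3LYP-D3(BJ)/def2-SVP, M06-2X/def2-TZVP//B3LYP-D3(BJ)/def2-SVP raises the barrier, counted from the minimum at the reactant end of the path, by 8.4 kcal/mol, both in electronic energy in the gas phase. For the two ends of the path it has a reaction energy in electronic energy between the minima at the two ends of the path at M06-2X/def2-TZVP//B3LYP-D3(BJ)/def2-SVP in the gas phase that comes to 49.6 kcal/mol.

The remaining level comes out with a barrier in electronic energy above the minimum at the reactant end of the path at ωB97M-V/def2-TZVP//B3LYP-D3(BJ)/def2-SVP in the gas phase that comes to 81.0 kcal/mol. Its value for the two ends is a reaction energy in electronic energy between the minima at the two ends of the path at ωB97M-V/def2-TZVP//B3LYP-D3(BJ)/def2-SVP in the gas phase that comes to 51.3 kcal/mol. For the shift, set against B3LYP-D3(BJ)/def2-SVP, ωB97M-V/def2-TZVP//B3LYP-D3(BJ)/def2-SVP raises the barrier, counted from the minimum at the reactant end of the path, by 8.7 kcal/mol, both in electronic energy in the gas phase.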